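Looking at `N#Cc1ccc(C[N+:3]([B-:8](F)(F)[CH2:9][CH:4]=[CH2:7])=[CH2:6])cc1>>N#Cc1ccc(C[N:3]([B:8](F)F)[CH2:6][CH2:7][CH:4]=[CH2:9])cc1`, which bonds have to be made and broken, and what stands on each side?

The bond to make is C7-C6, and the bond to break is C9-B8. The step drawn here, read from left to right, is a transfer of the allyl group from boron to the imine carbon within the adduct of an allylborane with an imine, over a ring of six, giving an aminoborane.

Let us read the left side. It is one molecule, the adduct, and the bond B8-N3 joins its boron to its nitrogen. The drawing puts a formal plus charge on N3 and a formal minus charge on B8. C6 is the imine carbon, a methylene end held to N3 by a double bond. C9 is the methylene carbon on boron, and it leads through C4 to C7, the terminal carbon of the allyl group. The ring of six runs from N3 to C6, across the gap to C7, on to C4 and C9, then through B8 and back to N3.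

Two fluorine atoms sit on B8. N3 carries a benzyl group, and that group's benzene ring has a cyano group at the position opposite its methylene.

Now the right side, again one molecule, the aminoborane. N3-C6 drops to a single bond. C7-C4 drops to a single bond, and C4-C9 rises to a double bond. C9 is now the terminal carbon of a four-carbon chain on nitrogen, with the double bond at the end of that chain. N3 and B8 are both drawn without a formal charge.

A reaction energy here is the product side's energy less the reactant side's, taken between the reactant and the product, each at its lowest located minimum; a single level serves throughout, B3LYP-D3(BJ)/def2-SVP in the gas phase, for geometries and harmonic frequencies too; in this class one molecule becomes another; 298.15 K, every species an ideal gas at 1 atm; the entropy term means minus the temperature times the entropy of the product side less that of the reactant side, so lost entropy shows as a plus. In electronic energy the reaction energy is -25.4 kcal/mol, in free energy -23.2 kcal/mol: this step's correction comes to +2.2 kcal/mol. By itself the entropy term is +0.3 kcal/mol: no molecule is gained or lost, so almost none of the free motion becomes vibration, or vibration free motion; the remaining +1.9 kcal/mol of the correction comes from zero-point energy and thermal enthalpy. For the 17,607 computed steps of whatever class in which one molecule becomes another, the largest with 26 non-hydrogen atoms, the correction has a median of +0.1 kcal/mol, and four in five lie between -1.6 kcal/mol and +3.1 kcal/mol; for any such step of a class not counted here the rule by the count of molecules lets the electronic reaction energy stand as the estimate; margin 3.0 kcal/mol. +1.5 kcal/mol is the median correction of 192 counted steps of this one class; four in five of them lie from +0.5 kcal/mol to +2.6 kcal/mol; this step lies inside that range. The reaction energy in free energy of a further step of this class is estimated as its electronic reaction energy plus 1.5 kcal/mol, the margin being 1.1 kcal/mol (that range's widest reach from the median: at least four in five of the counted corrections are inside that margin); such a margin covers the correction alone and says nothing of how accurate either reaction energy is; this class's margin exceeds half of its median correction (1.1 kcal/mol against 1.5 kcal/mol): four in five counted steps are corrected the same way, by anything from +0.5 kcal/mol to +2.6 kcal/mol, so the class's rule gives the sign rather than the amount. On this step the rule by the count of molecules adds nothing: -25.4 kcal/mol against -23.2 kcal/mol computed, 2.2 kcal/mol apart, inside the count's margin of 3.0 kcal/mol. The class's rule, worked likewise: -25.4 kcal/mol plus 1.5 kcal/mol gives -23.9 kcal/mol, and that lies 0.7 kcal/mol from the computed -23.2 kcal/mol, inside the class's margin of 1.1 kcal/mol; of the two the class's rule lands nearer.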